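This case concerns one step on a substituted five-membered carbon ring. The forecaster saw the structures, the bonds that change, the level and the medium. It saw no energy, no distance and no bond order from the calculation. The step as drawn is `C[C:4]1=[CH:7][CH:6]=[CH:3][C@:5]1(C)[CH:2]=O>>C[C:4]1=[C:5](C)[C@@H:3]([CH:2]=O)[CH:6]=[CH:7]1`.

The step drawn here, read from left to right, is a [1,5]-sigmatropic shift of an acyl group around a cyclopentadiene ring.

Anyone can read the following from the drawing. In the reactant, C5 is the quaternary ring carbon. It carries a methyl group and the formyl carbon C2, and its ring neighbours are C3 and C4. C4 carries the second methyl group, and C3 carries a hydrogen. The drawn double bonds of the ring are C4-C7 and C3-C6. In the product C2 stands on C3, so C2-C3 forms and C2-C5 breaks. C2 keeps its oxygen and its hydrogen throughout. Both methyl groups stay on the carbons that held them. C3 and C5 are neighbours in the ring, so the formyl group moves by one ring position. In the same step C5-C4 rises to a double bond and C6-C7 rises to a double bond. C3-C6 drops to a single bond and C7-C4 drops to a single bond.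

From these structures the forecaster reasoned that the formyl group should be a good migrating group. It reasoned that the planar carbonyl carbon C2 could accept density from the diene terminus, and that the oxygen could lend a lone pair into the partly broken bond. The forecaster assumed a single cyclic shift of six electrons with no intermediate. It judged that the barrier should lie below what an alkyl group would face, and it argued that the entropy cost should be small. The forecaster reasoned that the shift would be symmetric, and it concluded that the transition state should be central. C2 would then sit about equally distant from C3 and C5. It expected both partial bonds from C2 to be long, with C2-C5 a little shorter than C2-C3.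

How high does the saddle point lie, and how long are the two bonds to C2 there? The height comes first. The level is ωB97M-V/def2-TZVP//B3LYP-D3(BJ)/def2-SVP in the gas phase and the energies are given in free energy (low modes after Grimme, 1 M), unless something else is named; a barrier is counted from the reactant at its lowest located minimum. One question on the height concerns the surroundings of the molecule. Here going from the gas phase to the SMD (solvation model based on density) continuum model of acetonitrile at B3LYP-D3(BJ)/def2-SVP, in electronic energy, moves the barrier, counted from the reactant at its lowest located minimum, by 0.1 kcal/mol, which counts as about the same. In the same vein, going from the gas phase to the SMD (solvation model based on density) continuum model of toluene at B3LYP-D3(BJ)/def2-SVP, in electronic energy, moves the barrier, counted from the reactant at its lowest located minimum, by 0.2 kcal/mol, which counts as about the same. For the height of the saddle point itself, on the geometries optimised at B3LYP-D3(BJ)/def2-SVP, the saddle point's and those of the minima on both sides, the barrier in free energy (low modes after Grimme, 1 M) above the reactant at its lowest located minimum in the gas phase comes to 13.9 kcal/mol at B3LYP-D3(BJ)/def2-SVP, 13.9 kcal/mol at B3LYP-D3(BJ)/def2-TZVP, 13.2 kcal/mol at M06-2X/def2-TZVP, 14.7 kcal/mol at ωB97X-D/6-311+G(d,p) and 14.9 kcal/mol at ωB97M-V/def2-TZVP. The blind forecast of 17.0 kcal/mol for the barrier in free energy (low modes after Grimme, 1 M) above the reactant at its lowest located minimum at ωB97M-V/def2-TZVP//B3LYP-D3(BJ)/def2-SVP in the gas phase came out 2.1 kcal/mol too high.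

The geometry of the saddle point is the next matter, taken one bond at a time. The forming bond ends at a C2-C3 distance of 1.53 Å at the product end of the path, and the optimised saddle point has a C2-C3 distance of 1.83 Å at the transition state. The forecast of 2.15 Å for C2-C3 came out 0.32 Å too long. The breaking bond starts from a C2-C5 distance of 1.55 Å at the reactant end of the path, and the same structure has a C2-C5 distance of 1.84 Å at the transition state. The forecast of 2.08 Å for C2-C5 came out 0.24 Å too long.

Lengths are one measure of the two bonds, and the electronic structure offers another. By bond order is meant the Wiberg bond order in the IAO basis, by charge the IAO charge, at B3LYP-D3(BJ)/def2-SVP. The saddle point carries a bond order of 0.48 for C2-C3 at the transition state and a bond order of 0.46 for C2-C5. Of the ring bonds drawn single in the reactant, the same structure shows a bond order of 1.25 for C5-C4 and a bond order of 1.44 for C6-C7. Of those drawn double in the reactant, it shows a bond order of 1.30 for C3-C6 and a bond order of 1.41 for C7-C4. Counted between the two ends of the path, C2-C3 has made 49% of its change in bond order, and C2-C5 has made 51% of its change in bond order. For the pair, the two forming and breaking bonds have made 50% of their change in bond order on average. As to the look of the saddle point, the blind forecast that the transition state would be central holds: the saddle point is central.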